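The question is which groups stand at the reacting atoms of `CC(=O)[C:1]#[N+:2][N-:9]C.Fc1cc(F)cc([C:3]#[N:4])c1>>CC(=O)[c:1]1[n:2][n:9](C)[c:3](-c2cc(F)cc(F)c2)[n:4]1` and which bonds are new on the product side. In the nitrile imine `C[N-:9][N+:2]#[C:1]C(C)=O`, C1 carries an acetyl group, bound through its carbonyl carbon, and N9 at the other end of the three-atom chain carries a methyl group. N2 in the middle of that chain bears the formal positive charge and N9 the formal negative charge, and N2 carries no group of its own. In the nitrile `[N:4]#[C:3]c1cc(F)cc(F)c1`, C3 carries a phenyl ring with two fluorine atoms, which stand meta to the cyano group and meta to each other, while N4 at the end of the cyano group carries no group at all. As drawn, from left to right, this step is a 1,3-dipolar cycloaddition of a nitrile imine to a cyano group. The product side is one molecule, `CC(=O)[c:1]1[n:4][c:3](-c2cc(F)cc(F)c2)[n:9](C)[n:2]1`, a triazole with a five-membered ring of C1, N2, N9, C3 and N4. Two bonds form. C1-N4 links the acetyl-bearing carbon of the nitrile imine to the nitrogen of the cyano group. N9-C3 links the methyl-bearing nitrogen to the cyano carbon. No bond breaks as drawn. C1-N2 and N4-C3, each drawn triple on the reactant side, stand in the product as bonds of the ring. The formal charges on N2 and N9 are absent from the product as drawn. Throughout this class two molecules become one; the geometries, the harmonic frequencies and the energies all come from one level, B3LYP-D3(BJ)/def2-SVP in the gas phase; the two reaction energies told here are taken between the separate, relaxed molecules of the two sides, as the product side's energy less the reactant side's. This step has an electronic reaction energy of -82.7 kcal/mol; with zero-point energy it stands at -77.5 kcal/mol: a correction of +5.2 kcal/mol. Joining two molecules into one turns part of their free motion into vibrations; each vibration holds zero-point energy even at absolute zero, and the product side carries more of that energy. Leaving the class aside and counting all 22,029 computed steps in which two molecules become one, none larger than 28 non-hydrogen atoms, the corrections centre on a median of +4.5 kcal/mol, with four in five between +3.4 kcal/mol and +5.6 kcal/mol; a step of an unknown class can go by this: add 4.5 kcal/mol to its electronic reaction energy, give or take 1.1 kcal/mol. That count is mostly of cycloadditions, though, and a whole class of any kind can lie outside its margin. The 63 steps counted for this class have their median correction at +5.4 kcal/mol, and four in five of the corrections lie between +5.0 kcal/mol and +6.5 kcal/mol; this step's own correction lies inside that range. To estimate the reaction energy with zero-point energy of a further step of this class, add 5.4 kcal/mol to its electronic reaction energy and allow 1.1 kcal/mol, that range's farthest reach from its median; the two margins come from how far the corrections scatter; the error of the level itself is in neither. Here the rule by the count of molecules yields -78.2 kcal/mol and the calculation -77.5 kcal/mol: a gap of 0.7 kcal/mol, inside that rule's margin of 1.1 kcal/mol. Worked with the class's median, -82.7 kcal/mol plus 5.4 kcal/mol comes to -77.3 kcal/mol, 0.2 kcal/mol from the computed -77.5 kcal/mol, inside the class's margin of 1.1 kcal/mol; of the two the class's rule lands nearer.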